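Student: In `O[C:5](O)=[NH:7].C[CH:9]=[CH2:4]>>C[CH:9]1[C:5](O)(O)[NH:7][CH2:4]1`, C9-C5 and C4-N7 have to be made while C9-C4 and C5-N7 drop to single bonds, so what exactly happens at these atoms, and how far does the barrier of such a step depend on the kind of calculation?

Tutor: Let us place the step among its relatives. The class of this step gathers steps that start from two molecules, drawn from a public data set and recomputed alike, in each of which, as here, a carbon-carbon bond forms, a carbon-nitrogen bond forms, a carbon-carbon double bond becomes a single bond and a carbon-nitrogen double bond becomes a single bond. Of a structure only the changing bonds, and which of them have an atom in common, decide on membership; 10 non-hydrogen atoms is the largest member's size.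

Now take the two molecules as drawn. One has a single carbon, C5, which carries two hydroxyl groups and is joined by a double bond to N7, a nitrogen with one hydrogen. The other is propene: C9 carries the methyl group and one hydrogen, and C4 is its methylene end, with two hydrogens. The pairing crosses the two double bonds: C5 meets C9, and N7 meets C4. At the saddle point the reacting atoms form a ring of four atoms. The product is a four-membered ring with one nitrogen and three carbons. In it, C5 bears two hydroxyl groups, N7 one hydrogen, C9 the methyl group and one hydrogen, and C4 two hydrogens.

The geometries come from B3LYP-D3(BJ)/def2-SVP; the barriers, electronic energies in the gas phase, count from the separated molecules. -1.2 kcal/mol: by so much this step's barrier moves from M06-2X/def2-TZVP, 68.3 kcal/mol, to ωB97M-V/def2-TZVP, 67.1 kcal/mol. Its class, 85 steps computed alike, has a median of -1.0 kcal/mol for that change, with eight of ten from -2.0 kcal/mol to -0.4 kcal/mol: this step lies inside that span. What carries over to a next step computed alike is the barrier at M06-2X/def2-TZVP plus the class's median, with an allowance of 1.0 kcal/mol, as an estimate of the barrier at ωB97M-V/def2-TZVP: the sum lay that near in eight of ten or more of the steps counted. Taken as it is, this step's barrier at M06-2X/def2-TZVP misses the one at ωB97M-V/def2-TZVP by 1.2 kcal/mol; adding the median gives 67.3 kcal/mol and leaves 0.2 kcal/mol: within the allowance. This step is itself among the 85 steps counted.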